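Look at what sits on the reacting atoms. `C[N-:9][N+:8]#[C:7]C(C)(C)C` has a tert-butyl group on its carbon end, C7, and a methyl group on its nitrogen end, N9, with a bare N8 between them. The alkyne `[CH:3]#[C:2]CC` has an ethyl group on C2 and a hydrogen on C3. The two ends of the first molecule have to bond to the two alkyne carbons, and there are two ways of pairing them up.

On the substituted carbon at carbon path, `CC(C)(C)[C:7]#[N+:8][N-:9]C.CC[C:2]#[CH:3]>>CC[c:2]1[c:7](C(C)(C)C)[n:8][n:9](C)[cH:3]1`, C7-C2 forms and N9-C3 forms. That puts the tert-butyl carbon right beside the ethyl carbon in `CCc1cn(C)nc1C(C)(C)C`. On the substituted carbon at nitrogen path, `CC(C)(C)[C:7]#[N+:8][N-:9]C.CC[C:2]#[CH:3]>>CC[c:2]1[n:9](C)[n:8][c:7](C(C)(C)C)[cH:3]1`, C7-C3 forms and N9-C2 forms. That puts the ethyl carbon beside the methylated nitrogen in `CC[c:2]1[cH:3][c:7](C(C)(C)C)[n:8][n:9]1C`. On either path the new ring holds C7, N8, N9, C2 and C3.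

The forecaster reasoned that C7 would be the more nucleophilic end of the first molecule. It reasoned that C3 would carry the larger coefficient in the alkyne's empty orbital and would be the less hindered site. The forecaster expected that this would match C7 with C3 and N9 with C2. It thought that the tert-butyl and ethyl groups would be pushed toward each other as C7-C2 forms, and that this would raise the barrier on the substituted carbon at carbon path. The forecaster expected that the substituted carbon at nitrogen path would have the lower barrier, and it guessed a size for the gap.

What follows is electronic energy at ωB97M-V/def2-TZVP on geometries from B3LYP-D3(BJ)/def2-SVP in the gas phase, with each barrier counted from the separated molecules, wherever nothing else is named. The blind forecast that the substituted carbon at nitrogen path would have the lower barrier holds: the barrier in electronic energy above the separated molecules at ωB97M-V/def2-TZVP//B3LYP-D3(BJ)/def2-SVP in the gas phase on the substituted carbon at carbon path, 8.8 kcal/mol, is higher than that on the substituted carbon at nitrogen path, 7.2 kcal/mol. As for the size of the gap, the blind forecast of 2.5 kcal/mol for the gap by which the substituted carbon at nitrogen path would lie below the other, both barriers taken in electronic energy above the separated molecules at ωB97M-V/def2-TZVP//B3LYP-D3(BJ)/def2-SVP in the gas phase, came out 0.9 kcal/mol too large, which counts as a hit.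

Now to the two transition states, where the reacting atoms form a ring of five atoms. By bond order is meant the Wiberg bond order in the IAO basis, at B3LYP-D3(BJ)/def2-SVP. The optimised structure on the way to `CC[c:2]1[cH:3][n:9](C)[n:8][c:7]1C(C)(C)C` has C7-C2 at 2.43 Å and N9-C3 at 2.32 Å at the transition state of the substituted carbon at carbon path. On average the two forming bonds stand at 17% of their change in bond order. At the transition state of the substituted carbon at carbon path, N9-C3 and C7-C2 are about equally far along.

The structure on the way to `CC[c:2]1[cH:3][c:7](C(C)(C)C)[n:8][n:9]1C` has C7-C3 at 2.35 Å and N9-C2 at 2.47 Å at the transition state of the substituted carbon at nitrogen path. On average the two forming bonds stand at 15% of their change in bond order. At the transition state of the substituted carbon at nitrogen path, C7-C3 and N9-C2 are about equally far along.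

Now the comparison a chemist wants from all this. The substituted carbon at nitrogen path is favoured over the substituted carbon at carbon path, of the paths computed: the barrier in electronic energy above the separated molecules at ωB97M-V/def2-TZVP//B3LYP-D3(BJ)/def2-SVP in the gas phase of the substituted carbon at nitrogen path lies 1.6 kcal/mol below that of the substituted carbon at carbon path.

What separates the two transition states? On how far the new bonds have come, the mean share of their change in bond order that the two forming bonds have made at the transition state of the substituted carbon at carbon path, 17%, and that at the transition state of the substituted carbon at nitrogen path, 15%, are about the same. The transition state is early in both paths. On the balance between the two forming bonds, the synchronicity at the transition state of the substituted carbon at nitrogen path, 0.91, is smaller than that at the transition state of the substituted carbon at carbon path, 0.97.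

Then the two products. Here the reaction energy in electronic energy between the separate, relaxed molecules of the two sides at ωB97M-V/def2-TZVP//B3LYP-D3(BJ)/def2-SVP in the gas phase on the substituted carbon at carbon path, -109.6 kcal/mol, is higher than that on the substituted carbon at nitrogen path, -112.8 kcal/mol.

A further pair of barriers stands beside these: the barrier in electronic energy above the separated molecules at B3LYP-D3(BJ)/def2-SVP in the gas phase on the substituted carbon at nitrogen path, 3.7 kcal/mol, is lower than that on the substituted carbon at carbon path, 5.4 kcal/mol.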